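Start with the reactant as drawn, `C[c:3]1[n:2][cH:6][cH:5][o:9]1`. It is a five-membered ring holding one oxygen, O9, and one nitrogen, N2, with C3 between them. C3 carries a methyl group. C5 is bonded to O9 and to C6, and C6 is bonded to N2; each of these two carbons carries one hydrogen. The product is `C[C:3]([N:2]1[CH:6]=[CH:5]1)=[O:9]`. Here C5, C6 and N2 make up a three-membered ring, N2 carries an acetyl group built on C3, and O9 is the carbonyl oxygen of that group. To get from one drawing to the other, C5-O9 breaks and C5-N2 forms. The methyl group stays on C3 throughout.

What would one expect from these drawings alone? The forecaster reasoned that the product should lie a long way above the reactant, since the delocalised five-membered ring would be given up for a small ring with a double bond inside it. It reasoned that the acetyl group on nitrogen could not make up for that cost. From this the forecaster concluded that the transition state should look like the product and be late. The forecaster thought that the polar carbon-oxygen bond would be the weak one and should stretch ahead of the closure to nitrogen. It pictured an opened, ylide-like form whose nitrogen lone pair would then close onto the terminal carbon. The path was therefore expected to run in two stages through one saddle point, with bond breaking on the way up and ring closure on the way down. The forecaster expected a high barrier, as the price of undoing the delocalised ring and building the small one.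

Now to the computed path, followed from the reactant end. Two conventions are needed. For the energies, unless something else is named, an energy here is an electronic energy at B3LYP-D3(BJ)/def2-SVP in the gas phase, and a barrier is counted from the minimum at the reactant end of the path. For the bonds, the bond orders are of Wiberg's kind, in the IAO basis and the charges are IAO charges.

The place to look at the start is C5 and its two partners, the oxygen it is attached to and the nitrogen across the ring: at 3% of the stretch of the path in which the bonds change the electronic energy at B3LYP-D3(BJ)/def2-SVP in the gas phase is 13.9 kcal/mol above the minimum at the reactant end of the path, with C5-N2 at 2.25 Å (bond order 0.06), C5-O9 at 1.57 Å (0.97).

The same two distances are the ones to watch at the top of the profile. There, at 70% of that stretch the energy is 92.4 kcal/mol, with C5-N2 at 2.07 Å (bond order 0.63), C5-O9 at 2.52 Å (0.13).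

Where on the path does this top lie? The blind forecast that the transition state would be late holds: judged by how far the bond changes have come, the transition state is late.

Do the two bonds at C5 change one after the other? On the sequence, the forecast that C5-O9 would change before C5-N2 along the path holds: along the path C5-O9 changes before C5-N2.

Is there any division of the path into separate parts? The forecast that the path would run in two stages does not hold: the path has a single stage.

That leaves the height of the climb. The path's own profile has a 92.4 kcal/mol barrier in electronic energy above the minimum at the reactant end of the path at B3LYP-D3(BJ)/def2-SVP in the gas phase. A single-point energy on the same geometries gives a 95.4 kcal/mol barrier in electronic energy above the minimum at the reactant end of the path at ωB97M-V/def2-TZVP//B3LYP-D3(BJ)/def2-SVP in the gas phase. As for the height, the blind forecast of 78.0 kcal/mol for the barrier in electronic energy above the minimum at the reactant end of the path at B3LYP-D3(BJ)/def2-SVP in the gas phase came out 14.4 kcal/mol too low.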